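`C[C:9]#[N+:8][S-:5].CC(=O)c1ccc([C:4]#[CH:7])cc1`

This case starts from a small set of groups around the reacting atoms. In the one partner, a methyl group sits on C9, N8 stands next to C9, and S5 is the terminal atom, bonded to N8. As drawn, N8 carries a formal positive charge and S5 a formal negative one, and C9 and N8 are joined by a triple bond. In the other partner, C4 and C7 are joined by a triple bond. C7 carries a hydrogen atom, and C4 carries a benzene ring, which bears an acetyl group at the position para to C4.

The reaction as drawn is `C[C:9]#[N+:8][S-:5].CC(=O)c1ccc([C:4]#[CH:7])cc1>>CC(=O)c1ccc(-[c:4]2[s:5][n:8][c:9](C)[cH:7]2)cc1`.

The step drawn here, read from left to right, is a 1,3-dipolar cycloaddition of a nitrile sulfide to an alkyne.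

Two bonds form, C9-C7 and S5-C4. In the drawn product, C9 still bears the methyl group, C7 still bears its hydrogen atom, C4 still bears the aryl ring, and S5 and N8 remain bonded to each other. The product holds a five-membered ring. What the drawing leaves open is the course of these changes along the path, and the calculation speaks to that.

What follows is electronic energy at B3LYP-D3(BJ)/def2-SVP in the gas phase wherever nothing else is named, with each barrier counted from the complex of the two partners. Bond orders are Wiberg bond orders in the IAO basis.

The pairs to watch are C9 with C7 and S5 with C4. In the calculation, 2% into the stretch of the path in which the bonds change, the electronic energy at B3LYP-D3(BJ)/def2-SVP in the gas phase stands at 13.6 kcal/mol above the complex of the two partners; C9-C7 is 2.52 Å long (bond order 0.08), S5-C4 is 3.08 Å long (0.06).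

Where does the transition state lie? The transition state lies at 17% of the stretch of the path in which the bonds change.

What does the climb to that point cost? The calculation finds a barrier of 16.4 kcal/mol in electronic energy above the complex of the two partners at B3LYP-D3(BJ)/def2-SVP in the gas phase. Beside it stands a barrier of 20.0 kcal/mol in electronic energy above the complex of the two partners at ωB97M-V/def2-TZVP//B3LYP-D3(BJ)/def2-SVP in the gas phase.

How far have the bond changes come at the transition state? Judged by how far the bond changes have come at the transition state, 17% on average (under 40% early, over 60% late), the transition state is early; the per cent of the stretch says where it lies on the way, which is another measure.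

Do the two new bonds change together or one after the other? Along the path C9-C7 changes before S5-C4. Along the same stretch, C9-C7 reaches half of its change at 34% of the stretch of the path in which the bonds change, and S5-C4 reaches half of its change at 55% of that stretch. The path has a single stage.

Attention then returns to C9-C7 and S5-C4. 97% into the stretch of the path in which the bonds change, the electronic energy at B3LYP-D3(BJ)/def2-SVP in the gas phase stands at 56.7 kcal/mol below the complex of the two partners; C9-C7 is 1.45 Å long (bond order 1.19), S5-C4 is 1.90 Å long (1.06).

At 97% of that stretch the path is not yet at its end: the energy there lies 13.3 kcal/mol above the minimum at the product end of the path. The step has a reaction energy in electronic energy between the minima at the two ends of the path at B3LYP-D3(BJ)/def2-SVP in the gas phase that comes to -70.0 kcal/mol.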